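The problem as set concerns the fragmentation `CC(C)(C)[C:5](=O)[CH:6]=[CH2:1]>>CC(C)(C)[CH:5]=O.[CH:1]#[CH:6]`, in which the reactant `[CH2:1]=[CH:6][C:5](=O)C(C)(C)C` gives the products `CC(C)(C)[CH:5]=O` and `[CH:1]#[CH:6]`. How high is the barrier above the reactant, and which of the bonds C5-H1 and C5-C6 stands further along at the transition state? The energies are electronic energies at B3LYP-D3/TZVP in the gas phase, each side as the set optimised it, each molecule on its own: the energies and the saddle point come from the RGD1 data set, which assigned the saddle point to this reaction with a trained classifier and reports no path followed from it at a DFT level. Ours are the bond orders (Wiberg, IAO basis) and the IAO charges, at B3LYP-D3(BJ)/def2-SVP on the set's geometries.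

The solution begins with the drawn structures. In the reactant H1 sits on the terminal vinyl carbon C1, and C6 links C1 to the carbonyl carbon C5, which also bears the tert-butyl group. In the products the former H1 is bonded to C5, and C1 and C6 make up the second molecule. C5-H1 forms, C1-H1 breaks and C5-C6 breaks. The reacting atoms H1, C1, C6 and C5 form a ring of four atoms at the transition state.

The forecaster reasoned that a hydrogen transfer within a ring of four atoms should suffer from weak overlap of the migrating hydrogen with both carbons. It expected the tert-butyl group to matter only slightly for the barrier. The forecaster pictured a tight ring in which C1-H1 would be stretched but not broken. It expected C5-C6 to be elongated beyond a normal single bond while still interacting.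

For the energy, the calculation finds a barrier above the reactant that comes to 99.3 kcal/mol. The blind forecast of 83.0 kcal/mol for the barrier lies 16.3 kcal/mol under the calculated value. The product side stands at a reaction energy that comes to 43.1 kcal/mol. The way back has a 56.2 kcal/mol reverse barrier above the separate products.

The geometry comes next: the optimised saddle point shows C5-H1 at 1.24 Å and C1-H1 at 1.72 Å and C5-C6 at 1.69 Å at the transition state. Concerning the breaking bond to hydrogen, the forecast of 1.38 Å for C1-H1 is 0.34 Å shorter than the calculated value. For the carbon-carbon bond, the forecast of 1.98 Å for C5-C6 is 0.29 Å longer than the calculated value.

What remains is how far each of the two bonds at C5 has changed. By the bond orders, C5-H1 has made 70% of its change in bond order, and C5-C6 has made 33% of its change in bond order. At the transition state, C5-C6 is less advanced than C5-H1.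

Answer: a barrier of 99.3 kcal/mol above the reactant at B3LYP-D3/TZVP; C5-H1 further along than C5-C6 at the transition state.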